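The bonds to be made, read from `CC(C)/[CH:3]=[S+:1]/[O-:7].CC(=O)[C:9]#[CH:5]>>CC(=O)[C:9]1=[CH:5][O:7][S:1][C@H:3]1C(C)C`, are C3-C9 and O7-C5. The step drawn here, read from left to right, is a 1,3-dipolar cycloaddition of a sulfine (a thiocarbonyl oxide) to an alkyne. This sulfine has two forms, and this step starts from the one with the larger group on carbon across from the oxygen; its barrier and reaction energy count from that form alone. The sulfine `CC(C)/[CH:3]=[S+:1]/[O-:7]` is a chain of three atoms, C3, S1 and O7, with a double bond between C3 and S1, a formal positive charge on S1 and a formal negative charge on O7. C3 carries one hydrogen and an isopropyl group. The alkyne `[CH:5]#[C:9]C(C)=O` is terminal: C5 carries one hydrogen, and C9 carries an acetyl group through its carbonyl carbon. The carbon end of the sulfine meets the acetyl-bearing alkyne carbon, and its oxygen end meets the terminal carbon. No bond breaks outright as drawn. C3-S1 drops to a single bond, and the triple bond C9-C5 becomes a double bond. The product `CC(=O)[C:9]1=[CH:5][O:7][S:1][C@H:3]1C(C)C` is a five-membered ring of C3, S1, O7, C5 and C9 with no formal charges, and C3 is a stereocentre in it. Every structure stays as optimised in the gas phase; a solvent model changes the energy alone; barriers are heights above the separated molecules; barriers are told in electronic energy, at B3LYP-D3(BJ)/def2-SVP. The barrier of this step is 4.7 kcal/mol in the gas phase, 6.4 kcal/mol in a conductor-like polarizable continuum model of toluene; that makes a shift of +1.7 kcal/mol. Among the steps counted for the class, 695 in all, eight of ten shifts lie from +0.9 kcal/mol to +2.3 kcal/mol, around a median of +1.7 kcal/mol; this step belongs to those counted and lies within that span. Where a further step of this class comes in, its barrier in the gas phase plus 1.7 kcal/mol stands for the one in the conductor-like model of toluene; the margin on that is 0.8 kcal/mol, the span's greatest distance from the median; the margin is on the shift alone, not on how true the continuum model is. For the step at hand, 4.7 kcal/mol plus 1.7 kcal/mol gives 6.4 kcal/mol, the very value computed in the conductor-like model of toluene, to the tenth; had nothing been added, 1.7 kcal/mol would lie between the two. The def2-SVP basis is too small for the bonds of oxidised sulfur. On the same geometries the more reliable ωB97M-V/def2-TZVP gives this step a gas-phase barrier of 16.4 kcal/mol.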